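`COC[C:3](C1OCCO1)=[O+:1][BH3-:6]`

Looking at the drawing. C3 carries two groups besides O1: a methoxymethyl group and a ring, attached through the ring carbon that sits between the two ring oxygens. That ring has five members, two of them oxygen. O1 is double-bonded to C3 and bears the formal plus charge. B6, on the other end of O1, bears the formal minus charge and three hydrogens, one of them H6.

The step as drawn: `COC[C:3](C1OCCO1)=[O+:1][BH3-:6]>>COC[C@H:3](C1OCCO1)[O:1][BH2:6]`.

The step drawn here, read from left to right, is a hydride shift from boron to carbon in the Lewis adduct of a borane and a carbonyl compound.

Reading the two sides against each other, H6 leaves boron and ends up on carbon. The H6-C3 bond forms and the B6-H6 bond breaks. C3-O1 drops to a single bond. The formal charges on O1 and B6 are gone on the right, and C3 now holds four different substituents: the former H6, O1, the methoxymethyl group and the ring.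

The drawing gives no energies. How high is the barrier for moving H6 from B6 to C3? How far does that barrier differ from one level to the next? And what does the reaction energy look like at each of them?

The saddle point and the minima on both sides were optimised at B3LYP-D3(BJ)/def2-SVP in the gas phase. Every other level in these notes is a single-point energy on those same structures, worth remembering when I reread this. One convention for everything below: energies are given in electronic energy at B3LYP-D3(BJ)/def2-SVP in the gas phase and a barrier is counted from the reactant at its lowest located minimum, unless something else is named.

Shifts come before the barriers themselves, all starting from the level of the optimisation. Going from B3LYP-D3(BJ)/def2-SVP to B3LYP/def2-SVP//B3LYP-D3(BJ)/def2-SVP, in electronic energy in the gas phase, moves the barrier, counted from the reactant at its lowest located minimum, by 0.8 kcal/mol: the two values count as about the same. Next in line, going from B3LYP-D3(BJ)/def2-SVP to M06-2X/6-31G(d)//B3LYP-D3(BJ)/def2-SVP, in electronic energy in the gas phase, moves the barrier, counted from the reactant at its lowest located minimum, by 1.0 kcal/mol: the two values count as about the same. Third, going from B3LYP-D3(BJ)/def2-SVP to PBE0-D3(BJ)/def2-TZVP//B3LYP-D3(BJ)/def2-SVP, in electronic energy in the gas phase, lowers the barrier, counted from the reactant at its lowest located minimum, by 1.5 kcal/mol.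

Now the barriers themselves, in the same order of levels, with the basis-set change on the dispersion-corrected level slotted in as well. One set of structures, the saddle point and the minima on both sides as optimised at B3LYP-D3(BJ)/def2-SVP, gives a barrier in electronic energy above the reactant at its lowest located minimum in the gas phase of 15.3 kcal/mol at B3LYP-D3(BJ)/def2-SVP, 16.1 kcal/mol at B3LYP/def2-SVP, 14.3 kcal/mol at B3LYP-D3(BJ)/def2-TZVP, 14.3 kcal/mol at M06-2X/6-31G(d) and 13.8 kcal/mol at PBE0-D3(BJ)/def2-TZVP.

Same structures, other end of the step: the product against the reactant. The calculation has a reaction energy of -39.5 kcal/mol between the reactant and the product, each at its lowest located minimum, in electronic energy at B3LYP-D3(BJ)/def2-SVP in the gas phase. Beside it stands a reaction energy of -40.7 kcal/mol between the reactant and the product, each at its lowest located minimum, in electronic energy at B3LYP/def2-SVP//B3LYP-D3(BJ)/def2-SVP in the gas phase. Next comes a reaction energy of -39.3 kcal/mol between the reactant and the product, each at its lowest located minimum, in electronic energy at B3LYP-D3(BJ)/def2-TZVP//B3LYP-D3(BJ)/def2-SVP in the gas phase. Then comes a reaction energy of -43.0 kcal/mol between the reactant and the product, each at its lowest located minimum, in electronic energy at M06-2X/6-31G(d)//B3LYP-D3(BJ)/def2-SVP in the gas phase. The sequence ends with a reaction energy of -40.1 kcal/mol between the reactant and the product, each at its lowest located minimum, in electronic energy at PBE0-D3(BJ)/def2-TZVP//B3LYP-D3(BJ)/def2-SVP in the gas phase.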